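Two bonds have to break in `COC(=O)[C:2]1=[CH:3][C@@H:6]2C[C@H](c3ccco3)[C@H:4]1[O:8][C:1]2=O>>COC(=O)[C:2]1=[CH:4][C@@H](c2ccco2)C[CH:6]=[CH:3]1.O=[C:1]=[O:8]`: C6-C1 breaks and C4-O8 breaks. The carbonyl carbon C1 leaves with O8 and its other oxygen as carbon dioxide, and O8-C1 rises to a double bond there. The reactant is built on a carbon ring of six atoms, with a link of two atoms running across it. That link starts at C4, passes through O8 and the carbonyl carbon C1, and ends at C6. C2 and C3 carry the one double bond of the carbon ring. C2 bears the methyl ester group, joined through the ester's carbonyl carbon, and C3 bears a hydrogen. C4 sits on C2 and C6 sits on C3, and each of the two bears a hydrogen. Next to C4 in the ring stands a carbon with a hydrogen and a furan ring, attached through the furan carbon beside its oxygen. Next to C6 stands a methylene group, which closes the ring to the furan-bearing carbon. In the carbon ring that remains, C2-C4 rises to a double bond, C6-C3 rises to a double bond, and C3-C2 drops to a single bond. With the link gone, C4 and C6 each bear a hydrogen and their two ring neighbours.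

57 reactions that we have computed ourselves make up a card (the numbers of one class's reactions, counted together) of this reaction's class: each is, as drawn, a retro-Diels-Alder loss of carbon dioxide from the bicyclic adduct of a 2-pyrone and an alkene; these reactions all start from the adduct of 2-pyrone, methyl 2-pyrone-3-carboxylate or methyl 2-pyrone-5-carboxylate, and a monosubstituted alkene. Electronic energies throughout, at ωB97M-V/def2-TZVP//B3LYP-D3(BJ)/def2-SVP in the gas phase; barriers are measured from the minimum at the reactant end of the path. The card's barriers have a median of 38.5 kcal/mol; eight of ten lie between 35.9 kcal/mol and 39.8 kcal/mol. On its own members, one left out at a time, the card's estimate errs by 1.1 kcal/mol on the mean and stays within two kcal/mol for 81% of them. The card's estimate for this reaction, made without it, comes to 38.4 kcal/mol. This reaction's barrier from the calculation itself is 40.2 kcal/mol. Against the card's middle eight tenths this barrier lies over the span's upper end. The estimate stands 1.8 kcal/mol too low, which is larger than the 1.1 kcal/mol that the card errs by on the mean. At the saddle point, eight of ten of the card's reactions show C6-C1 at 1.79 Å to 1.84 Å; estimate 1.83 Å, calculation 1.82 Å; eight of ten of the card's reactions show C4-O8 at 2.12 Å to 2.19 Å; estimate 2.14 Å, calculation 2.16 Å.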